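`C/[C:12](O)=[C:15](/N)[CH2:6][CH:7]=O>>C[C:12]1(O)[C:15](N)([CH:7]=O)[CH2:6]1` is the first reaction, and `C#[C:2][CH:3]([OH:13])[NH:1][C:9](C)=[O:5]>>C#[C:2][C:9](C)([OH:5])[NH:1][CH:3]=[O:13]` is the second reaction. When two barriers are carried from electronic energy all the way through to free energy, do they keep their order, and do they keep their distance from each other?

Before any energy is worth asking for, what has to be known is what each molecule is. Begin with the first reaction. The starting molecule `C/[C:12](O)=[C:15](/N)[CH2:6][CH:7]=O` is an open chain. C12 carries a methyl group and a hydroxyl group and is joined by a double bond to C15. C15 carries an amino group and the methylene carbon C6, and C6 carries the aldehyde carbon C7. Which bonds have to change to reach `C[C:12]1(O)[C:15](N)([CH:7]=O)[CH2:6]1`? C6-C12 forms. C15-C7 forms, and C6-C7 breaks: the aldehyde group leaves the methylene carbon and ends on the carbon that bears the amino group. C12-C15 drops to a single bond. What is there at the end that was absent at the start? A ring of three carbon atoms, C12, C15 and C6, with the hydroxyl and methyl groups still on C12 and with the amino and aldehyde groups both on C15. The carbon-carbon double bond is gone, and the carbonyl group of the aldehyde is drawn unchanged. At the transition state the reacting atoms form a ring of four atoms.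

Now the second reaction. Its starting molecule `C#[C:2][CH:3]([OH:13])[NH:1][C:9](C)=[O:5]` is an amide. N1 stands between two carbons. On one side is C9, the carbonyl carbon, with its methyl group and the double-bonded O5. On the other side is C3, which bears one hydrogen, the hydroxyl group made of O13 and H13, and C2, the inner carbon of a terminal alkyne. What must change to reach `C#[C:2][C:9](C)([OH:5])[NH:1][CH:3]=[O:13]`? C9-C2 forms and C3-C2 breaks: the ethynyl group crosses from one neighbour of the nitrogen to the other. O5-H13 forms and O13-H13 breaks: the hydroxyl hydrogen crosses from one oxygen to the other. C3-O13 rises to a double bond, and C9-O5 drops to a single bond. At the end C9 is a carbon with four single bonds, to methyl, hydroxyl, ethynyl and N1, and C3 has become the carbonyl carbon of a formyl group on nitrogen. The amide is still an amide, but its carbonyl group has changed sides. The triple bond is drawn untouched, and no ring appears.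

Where are the two alike, read off the drawings? Each starts from a single chain molecule that contains oxygen, nitrogen and one carbonyl group, each product is an isomer of its starting molecule, and in each a carbon group is handed from one carbon to another while a new carbon-carbon bond takes the place of an old one. Where are they unlike? In the first reaction the group that moves is a formyl group, it moves to the directly adjacent carbon, and a ring closes; in the second reaction the group that moves is an ethynyl group, it passes across a nitrogen, and the chain stays open. The first reaction uses up a carbon-carbon double bond; the second trades one carbonyl group for another. The counts differ too: two bonds form and one breaks in the first reaction, two form and two break in the second. What sort of atoms take part, and how many molecules go in and come out? On that count, in the second reaction a hydrogen is among the atoms whose bonds form or break, in the first reaction none is; both start from one molecule and end as one. Much else differs between them, and the drawings have shown it.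

Next come the barriers. With what method, in what medium, and counted from where? All barriers here stand at ωB97M-V/def2-TZVP on geometries from B3LYP-D3(BJ)/def2-SVP in the gas phase; each barrier is counted from the minimum at the reactant end of the path. And where do the corrections on top of the electronic energy come from? Temperature 298.15 K; zero-point and thermal terms from the frequencies at B3LYP-D3(BJ)/def2-SVP. Now the five kinds of energy, one reaction and then the other. From electronic energy to free energy, the first reaction's barrier in kcal/mol reads 65.5, 63.6 (zero-point energy added), 63.0 (enthalpy), 65.0 (free energy, harmonic, 1 atm), 64.6 (free energy, low modes after Grimme, 1 M). The barrier of the second reaction, kind by kind, in kcal/mol: 67.4 (electronic energy), 65.0 (with zero-point energy), 64.9 (enthalpy), 65.0 (free energy, harmonic, 1 atm), 65.0 (free energy, low modes after Grimme, 1 M).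

What does the zero-point energy do to each barrier? In the computed frequencies, adding zero-point energy moves the second reaction's barrier by -2.4 kcal/mol and the first reaction's by -1.9 kcal/mol: the second reaction's step is the lower by 0.5 kcal/mol. Next comes the step from enthalpy to free energy. Here from enthalpy to free energy (harmonic, 1 atm) the first reaction's barrier shifts by +2.0 kcal/mol and the second reaction's by +0.1 kcal/mol; 1.9 kcal/mol lies between the two steps, and the higher one is the first reaction's. What does the change of standard state do? A move of the standard state from 1 atm to 1 M changes neither free-energy barrier: one species goes in and one saddle point comes out in each reaction. How does each zero-point step stand among computed reactions of its own kind? Among the 4,051 computed reactions from one molecule with no hydrogen among the atoms whose bonds form or break the zero-point step has a median of -1.8 kcal/mol and its first and last tenth at -3.3 kcal/mol and -0.8 kcal/mol: the first reaction's, -1.9 kcal/mol, lies between these two tenths. -2.4 kcal/mol is the second reaction's zero-point step; the 2,900 computed reactions from one molecule with a hydrogen among the atoms whose bonds form or break have a median of -3.7 kcal/mol, with the first tenth at -5.5 kcal/mol and the last at -2.6 kcal/mol: it lies above the last. Now the opening question again: what has become of order and distance? The calculation finds that in electronic energy the second reaction's barrier is the higher by 1.9 kcal/mol, in free energy (low modes after Grimme, 1 M) by 0.4 kcal/mol: the gap has shrunk by 1.5 kcal/mol. How common is this among pairs sorted the same way? As in 81 of 100 pairs of this kind, the reaction with a hydrogen among the atoms whose bonds form or break has the lower zero-point step.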